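`CC(=O)[CH:5]=[N+:1]=[N-:3].C[C:4](CO)=[CH2:2]`

Notes to self on what "the barrier" means for this cycloaddition. The bonds change in a ring of five atoms: C5, N1 and N3 from `CC(=O)[CH:5]=[N+:1]=[N-:3]`, C4 and C2 from `C[C:4](CO)=[CH2:2]`. C5-C2 forms and N3-C4 forms, and that closes the five-membered ring of `CC(=O)[C@H:5]1[N:1]=[N:3][C@@:4](C)(CO)[CH2:2]1`. C2-C4 and C5-N1 each drop to a single bond. C5 carries the acetyl group; C4 carries the methyl and the hydroxymethyl group. There is one saddle point, with the acetyl carbonyl group s-trans to the reacting C5-N1 double bond. How high does it lie, in which kind of energy, and counted from where?

Convention before anything else: energies are given in electronic energy at ωB97M-V/def2-TZVP//B3LYP-D3(BJ)/def2-SVP in the gas phase, unless something else is named, and a barrier is counted from the separated molecules. On that footing the computed result is a barrier of 19.2 kcal/mol in electronic energy above the separated molecules at ωB97M-V/def2-TZVP//B3LYP-D3(BJ)/def2-SVP in the gas phase.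

Now the kinds of energy, one at a time, always for the same saddle point. What does the zero-point energy do? Here going from electronic energy to electronic energy with zero-point energy at B3LYP-D3(BJ)/def2-SVP in the gas phase raises the barrier, counted from the separated molecules, by 1.5 kcal/mol. Next the thermal step: going from electronic energy to enthalpy at B3LYP-D3(BJ)/def2-SVP in the gas phase moves the barrier, counted from the separated molecules, by 0.8 kcal/mol, which counts as about the same. The enthalpy version at the home level comes out as a barrier of 20.0 kcal/mol in enthalpy above the separated molecules at ωB97M-V/def2-TZVP//B3LYP-D3(BJ)/def2-SVP in the gas phase. Then the free energy, where going from electronic energy to free energy (harmonic, 1 atm) at B3LYP-D3(BJ)/def2-SVP in the gas phase raises the barrier, counted from the separated molecules, by 14.9 kcal/mol. The number to quote for that kind is a barrier of 34.1 kcal/mol in free energy (harmonic, 1 atm) above the separated molecules at ωB97M-V/def2-TZVP//B3LYP-D3(BJ)/def2-SVP in the gas phase. How are the low modes handled? With the other treatment the calculation has a barrier of 34.4 kcal/mol in free energy (low modes after Grimme, 1 atm) above the separated molecules at ωB97M-V/def2-TZVP//B3LYP-D3(BJ)/def2-SVP in the gas phase.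

The standard state is a convention too. For a free energy of dissolved species the standard state is a concentration of one mole per litre for each species, in place of the gas at one atmosphere. In that standard state the same saddle point shows a barrier of 32.5 kcal/mol in free energy (low modes after Grimme, 1 M) above the separated molecules at ωB97M-V/def2-TZVP//B3LYP-D3(BJ)/def2-SVP in the gas phase.

Second choice: from where do I count? The two partners form a complex, and that complex is a zero of its own. From it the optimised structures yield a barrier of 23.6 kcal/mol in electronic energy above the complex of the two partners at ωB97M-V/def2-TZVP//B3LYP-D3(BJ)/def2-SVP in the gas phase. The free-energy counterpart is a barrier of 26.0 kcal/mol in free energy (low modes after Grimme, 1 M) above the complex of the two partners at ωB97M-V/def2-TZVP//B3LYP-D3(BJ)/def2-SVP in the gas phase. How far apart do the two zeros lie at the level of the geometries? There, counted from the complex of the two partners the barrier in electronic energy at B3LYP-D3(BJ)/def2-SVP in the gas phase is 7.4 kcal/mol higher than counted from the separated molecules. The depth of the complex is no sharp number here: in a double-zeta basis close partners borrow each other's basis functions, and that lowers both the complex and the transition state by a few kcal/mol against the separated molecules.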